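Two bonds have to change in `COC(=O)CC[N:4](C)C.C[CH2:7][F:2]>>COC(=O)CC[N+:4](C)(C)[CH2:7]C.[F-:2]`: N4-C7 forms and C7-F2 breaks. N4 carries two methyl groups and a chain that ends in the ester group; C7 carries a methyl group and F2. On the product side N4 has four carbon neighbours and a positive formal charge, and F2 stands alone as fluoride with a negative one. As drawn, from left to right, this step is a Menshutkin reaction (an amine with an alkyl halide).

How high is the saddle point between these two sides? That question has several correct answers, one for each kind of energy and each starting point. Which of them is meant has to be named each time. Energies are given in electronic energy at ωB97M-V/def2-TZVP//B3LYP-D3(BJ)/ma-def2-SVP (with p functions on hydrogen) in a conductor-like polarizable continuum model of acetonitrile, unless something else is named, and a barrier is counted from the separated molecules; the geometries were optimised in that medium too. The bare count yields a barrier in electronic energy above the separated molecules at ωB97M-V/def2-TZVP//B3LYP-D3(BJ)/ma-def2-SVP (with p functions on hydrogen) in a conductor-like polarizable continuum model of acetonitrile that comes to 25.7 kcal/mol.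

What becomes of that figure once the vibrations of the molecules enter? Zero-point energy brings a barrier in electronic energy with zero-point energy above the separated molecules at ωB97M-V/def2-TZVP//B3LYP-D3(BJ)/ma-def2-SVP (with p functions on hydrogen) in a conductor-like polarizable continuum model of acetonitrile that comes to 26.5 kcal/mol. Enthalpy comes with a barrier in enthalpy above the separated molecules at ωB97M-V/def2-TZVP//B3LYP-D3(BJ)/ma-def2-SVP (with p functions on hydrogen) in a conductor-like polarizable continuum model of acetonitrile that comes to 26.5 kcal/mol. Free energy is the next kind, and there the calculation has a barrier in free energy (harmonic, 1 atm) above the separated molecules at ωB97M-V/def2-TZVP//B3LYP-D3(BJ)/ma-def2-SVP (with p functions on hydrogen) in a conductor-like polarizable continuum model of acetonitrile that comes to 37.9 kcal/mol.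

How are the soft vibrations to be handled? The treatment of low modes after Grimme places the entropy of each vibration between that of a harmonic oscillator and that of a free rotor, the softer the vibration the closer to the rotor, while zero-point energy and enthalpy stay harmonic. This treatment brings a barrier in free energy (low modes after Grimme, 1 atm) above the separated molecules at ωB97M-V/def2-TZVP//B3LYP-D3(BJ)/ma-def2-SVP (with p functions on hydrogen) in a conductor-like polarizable continuum model of acetonitrile that comes to 38.7 kcal/mol.

One choice remains open, the standard state. With the other standard state, the harmonic treatment gives a barrier in free energy (harmonic, 1 M) above the separated molecules at ωB97M-V/def2-TZVP//B3LYP-D3(BJ)/ma-def2-SVP (with p functions on hydrogen) in a conductor-like polarizable continuum model of acetonitrile that comes to 36.0 kcal/mol. The treatment after Grimme gives a barrier in free energy (low modes after Grimme, 1 M) above the separated molecules at ωB97M-V/def2-TZVP//B3LYP-D3(BJ)/ma-def2-SVP (with p functions on hydrogen) in a conductor-like polarizable continuum model of acetonitrile that comes to 36.8 kcal/mol.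

Where does the count begin? Every barrier so far starts from the separated molecules. The two partners also form a complex, a minimum that serves as a zero of its own. From that complex the calculation counts a barrier in electronic energy above the complex of the two partners at ωB97M-V/def2-TZVP//B3LYP-D3(BJ)/ma-def2-SVP (with p functions on hydrogen) in a conductor-like polarizable continuum model of acetonitrile that comes to 27.9 kcal/mol. The same zero carries a barrier in free energy (harmonic, 1 M) above the complex of the two partners at ωB97M-V/def2-TZVP//B3LYP-D3(BJ)/ma-def2-SVP (with p functions on hydrogen) in a conductor-like polarizable continuum model of acetonitrile that comes to 30.9 kcal/mol. Counted from the complex of the two partners the barrier in electronic energy at B3LYP-D3(BJ)/ma-def2-SVP (with p functions on hydrogen) in a conductor-like polarizable continuum model of acetonitrile is 2.6 kcal/mol higher than counted from the separated molecules. One caution: in a basis of this size each partner borrows the other's basis functions once the two are close, which lowers the complex and the transition state by a few kcal/mol against the separated molecules (basis-set superposition).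

Where does the step lead? The path closes with a reaction energy of -4.8 kcal/mol in electronic energy between the minima at the two ends of the path at B3LYP-D3(BJ)/ma-def2-SVP (with p functions on hydrogen) in a conductor-like polarizable continuum model of acetonitrile. The step ends with a reaction energy of 4.1 kcal/mol in electronic energy between the minima at the two ends of the path at ωB97M-V/def2-TZVP//B3LYP-D3(BJ)/ma-def2-SVP (with p functions on hydrogen) in a conductor-like polarizable continuum model of acetonitrile. The def2-TZVP basis has no diffuse functions, and so puts the fluoride ion too high in energy. B3LYP-D3(BJ)/ma-def2-SVP has them, and is the better guide here: it gives this step an electronic reaction energy of -4.8 kcal/mol between the two ends of the path, which is downhill, not uphill.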